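The diene `[CH2:4]=[CH:5][C:8](=[CH2:7])CC` carries an ethyl group on C8, an inner carbon of its four-carbon chain, and both of its ends, C4 and C7, are plain methylene carbons. In the other reactant, `[CH2:3]=[CH:6]C(=O)OC`, the methyl ester group sits on C6, and C3 is an unsubstituted methylene end. The labelled equation is `CC[C:8]([CH:5]=[CH2:4])=[CH2:7].COC(=O)[CH:6]=[CH2:3]>>CC[C:8]1=[CH:5][CH2:4][CH2:3][C@H:6](C(=O)OC)[CH2:7]1`. Two bonds form: C4-C3 is a new bond and C7-C6 is a new bond, so a six-membered carbocycle closes. C4-C5, C8-C7 and C3-C6 each drop to a single bond, while C5-C8 rises to a double bond. In the product the ester-bearing C6 is joined to C7, the neighbour of the ethyl-bearing C8. The path treated is the exo one, with the ester carbonyl group s-cis to the C3-C6 double bond.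

The forecaster reasoned that the ethyl group should push electron density toward C7, so that this pairing of ends would be the electronically weaker one. It thought that the exo approach would add a small cost to the barrier. For the reaction energy the forecaster argued that two pi bonds would be traded for two sigma bonds, which should release a great deal of energy.

A convention is needed for the energies: unless something else is named, an energy here is an electronic energy at ωB97M-V/def2-TZVP on geometries from B3LYP-D3(BJ)/def2-SVP in the gas phase, and a barrier is counted from the separated molecules. For this saddle point the calculation gives a 17.5 kcal/mol barrier in electronic energy above the separated molecules at ωB97M-V/def2-TZVP//B3LYP-D3(BJ)/def2-SVP in the gas phase. On the height of that climb, the blind forecast of 18.5 kcal/mol for the barrier in electronic energy above the separated molecules at ωB97M-V/def2-TZVP//B3LYP-D3(BJ)/def2-SVP in the gas phase was 1.0 kcal/mol too high, which counts as a hit. The balance between the two sides comes out as a reaction energy of -47.4 kcal/mol in electronic energy between the separate, relaxed molecules of the two sides at ωB97M-V/def2-TZVP//B3LYP-D3(BJ)/def2-SVP in the gas phase. The blind forecast of -40.5 kcal/mol for the reaction energy in electronic energy between the separate, relaxed molecules of the two sides at ωB97M-V/def2-TZVP//B3LYP-D3(BJ)/def2-SVP in the gas phase was 6.9 kcal/mol too high.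

The starting point of the count can also be the complex, and the same saddle point then stands as a 19.9 kcal/mol barrier in electronic energy above the complex of the two partners at ωB97M-V/def2-TZVP//B3LYP-D3(BJ)/def2-SVP in the gas phase. At the level of the geometries, counted from the complex of the two partners the barrier in electronic energy at B3LYP-D3(BJ)/def2-SVP in the gas phase is 4.1 kcal/mol higher than counted from the separated molecules. The depth of the complex is no sharp number here: in a double-zeta basis close partners borrow each other's basis functions, and that lowers both the complex and the transition state by a few kcal/mol against the separated molecules.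

Turning to the level of theory, with the saddle point and the minima on both sides kept as optimised at B3LYP-D3(BJ)/def2-SVP, the barrier in electronic energy above the separated molecules in the gas phase comes to 10.4 kcal/mol at B3LYP-D3(BJ)/def2-SVP, 13.9 kcal/mol at B3LYP-D3(BJ)/def2-TZVP, 11.2 kcal/mol at PBE0-D3(BJ)/def2-TZVP and 17.5 kcal/mol at ωB97M-V/def2-TZVP. Against the geometry's own level, in electronic energy in the gas phase, the change from B3LYP-D3(BJ)/def2-SVP to B3LYP-D3(BJ)/def2-TZVP//B3LYP-D3(BJ)/def2-SVP raises the barrier, counted from the separated molecules, by 3.4 kcal/mol. With the other hybrid functional, in electronic energy in the gas phase, the change from B3LYP-D3(BJ)/def2-SVP to PBE0-D3(BJ)/def2-TZVP//B3LYP-D3(BJ)/def2-SVP moves the barrier, counted from the separated molecules, by 0.8 kcal/mol, which counts as about the same. Two continuum media remain; going from the gas phase to a conductor-like polarizable continuum model of toluene at B3LYP-D3(BJ)/def2-SVP, in electronic energy, moves the barrier, counted from the separated molecules, by 0.4 kcal/mol, which counts as about the same. For the second medium, going from the gas phase to a conductor-like polarizable continuum model of acetonitrile at B3LYP-D3(BJ)/def2-SVP, in electronic energy, moves the barrier, counted from the separated molecules, by 0.6 kcal/mol, which counts as about the same.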